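Two groups sit on the reacting atoms in `FC(F)(F)c1ccc([N:9]=[N+:7]=[N-:1])cc1.CS(=O)(=O)[C:2]#[N:5]>>CS(=O)(=O)[c:2]1[n:9](-c2ccc(C(F)(F)F)cc2)[n:7][n:1][n:5]1`: an aryl ring on one azide nitrogen and a methylsulfonyl group on the cyano carbon. As drawn, from left to right, this step is a 1,3-dipolar cycloaddition of an organic azide to a cyano group. The azide is a chain of three nitrogens, N9, N7 and N1, drawn with a formal positive charge on the central N7 and a formal negative charge on the terminal N1. N9, at the other end of the chain, is bonded to a benzene ring that carries a trifluoromethyl group at the position para to N9. The second molecule has a carbon-nitrogen triple bond, C2-N5, in which N5 is terminal and C2 is bonded to the sulfur of the methylsulfonyl group. That sulfur also carries two oxygens and a methyl group. Two bonds form in the step: N9-C2 joins the aryl-bearing azide end to the cyano carbon, and N1-N5 joins the terminal azide nitrogen to the cyano nitrogen. C2-N5, a triple bond as drawn in the reactant, is a ring bond in the product, as is N7-N1. The product holds a five-membered ring of one carbon and four nitrogens, drawn with no formal charges. In it C2 bears the methylsulfonyl group, N9 bears the aryl ring, and N7, N1 and N5 carry no substituent. In this class two molecules meet at the saddle point; its barriers here are measured from the separated molecules, at B3LYP-D3(BJ)/def2-SVP, gas phase, on that level's own geometries and harmonic frequencies. Vibrations keep half a quantum each even at absolute zero: the zero-point energy; its change on the way to the saddle point goes into the barrier. +0.8 kcal/mol: that is the correction of this step, whose barrier is 9.8 kcal/mol in electronic energy and 10.6 kcal/mol with zero-point energy. 31 steps of the class are counted: their median correction is +0.9 kcal/mol, and four of five run from +0.7 kcal/mol to +1.1 kcal/mol; this step's correction lies inside that range. Expect a further step's barrier with zero-point energy to be its electronic barrier plus 0.9 kcal/mol, with a margin of 0.2 kcal/mol, as in at least four of five counted steps of the class. Tried on this step: 9.8 kcal/mol and 0.9 kcal/mol add up to 10.7 kcal/mol; the calculation gives 10.6 kcal/mol: 0.1 kcal/mol off, inside the margin. This step's electronic barrier is better taken from ωB97M-V/def2-TZVP, which on the same geometries gives 17.8 kcal/mol.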